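`COC(=O)[C@H]1[C@H](S(C)(=O)=O)[C@:5]2(C)[N:2]=[N:7][C@H:3]1[N:8]=[N:6]2`

A: C5 carries a methyl group, and its ring neighbour carries the methylsulfonyl group. C3 carries a single hydrogen, and its ring neighbour carries the methyl ester group. Two azo links, N2-N7 and N6-N8, bridge C5 and C3.

B: And the step as drawn?

A: Here it is: `COC(=O)[C@H]1[C@H](S(C)(=O)=O)[C@:5]2(C)[N:2]=[N:7][C@H:3]1[N:8]=[N:6]2>>COC(=O)[C@H]1[C@H](S(C)(=O)=O)[C:5](C)=[N:2][N:7]=[CH:3]1.[N:8]#[N:6]`

B: Which bonds change?

A: C5-N6 and N8-C3 break, and atoms N6 and N8 leave as dinitrogen. C5-N2 and C3-N7 each rise to a double bond, while N7-N2 drops to a single bond. The ring left behind has six atoms. As drawn, from left to right, this step is a retro-Diels-Alder loss of dinitrogen from the bicyclic adduct of an azine and an alkene.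

B: What would one expect from those structures alone?

A: The forecaster reasoned that the incipient triple bond of the dinitrogen would stabilize the transition state. It thought the two breaking bonds were already weak sigma bonds next to an azo unit. The forecaster expected a low barrier from these features.

B: And the energy of the whole step?

A: The forecaster reasoned that two carbon-nitrogen sigma bonds and two nitrogen-nitrogen double bonds would be traded for a nitrogen-nitrogen triple bond, a nitrogen-nitrogen single bond and two carbon-nitrogen pi bonds, and it expected a negative reaction energy.

B: Then let us fix the convention for the energies.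

A: Unless something else is named, an energy here is an electronic energy at ωB97M-V/def2-TZVP on geometries from B3LYP-D3(BJ)/def2-SVP in the gas phase, and a barrier is counted from the reactant at its lowest located minimum. The calculation finds a 10.5 kcal/mol barrier in electronic energy above the reactant at its lowest located minimum at ωB97M-V/def2-TZVP//B3LYP-D3(BJ)/def2-SVP in the gas phase. The blind forecast of 12.0 kcal/mol for the barrier in electronic energy above the reactant at its lowest located minimum at ωB97M-V/def2-TZVP//B3LYP-D3(BJ)/def2-SVP in the gas phase lies 1.5 kcal/mol over the calculated value and counts as a hit.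

B: That is the bare electronic energy. What comes next?

A: Zero-point energy is the vibrational energy that a molecule keeps even at absolute zero. Including it yields an 8.7 kcal/mol barrier in electronic energy with zero-point energy above the reactant at its lowest located minimum at ωB97M-V/def2-TZVP//B3LYP-D3(BJ)/def2-SVP in the gas phase.

B: Enthalpy?

A: Here we have a 9.0 kcal/mol barrier in enthalpy above the reactant at its lowest located minimum at ωB97M-V/def2-TZVP//B3LYP-D3(BJ)/def2-SVP in the gas phase.

B: And free energy?

A: The harmonic treatment yields an 8.4 kcal/mol barrier in free energy (harmonic, 1 atm) above the reactant at its lowest located minimum at ωB97M-V/def2-TZVP//B3LYP-D3(BJ)/def2-SVP in the gas phase. Another treatment of the low modes yields an 8.4 kcal/mol barrier in free energy (low modes after Grimme, 1 atm) above the reactant at its lowest located minimum at ωB97M-V/def2-TZVP//B3LYP-D3(BJ)/def2-SVP in the gas phase. Moving the standard state gives an 8.4 kcal/mol barrier in free energy (harmonic, 1 M) above the reactant at its lowest located minimum at ωB97M-V/def2-TZVP//B3LYP-D3(BJ)/def2-SVP in the gas phase. Applying both changes leaves an 8.4 kcal/mol barrier in free energy (low modes after Grimme, 1 M) above the reactant at its lowest located minimum at ωB97M-V/def2-TZVP//B3LYP-D3(BJ)/def2-SVP in the gas phase.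

B: What about other levels on the same geometries?

A: Keeping the structures of the saddle point and of the minima on both sides as B3LYP-D3(BJ)/def2-SVP gave them, the barrier in electronic energy above the reactant at its lowest located minimum in the gas phase is 7.3 kcal/mol at B3LYP-D3(BJ)/def2-SVP, 9.9 kcal/mol at M06-2X/6-31G(d), 9.9 kcal/mol at PBE0-D3(BJ)/def2-TZVP, 10.7 kcal/mol at ωB97X-D/6-311+G(d,p) and 10.5 kcal/mol at ωB97M-V/def2-TZVP.

B: And each one against the geometry's own level?

A: Set against B3LYP-D3(BJ)/def2-SVP, M06-2X/6-31G(d)//B3LYP-D3(BJ)/def2-SVP raises the barrier, counted from the reactant at its lowest located minimum, by 2.6 kcal/mol, both in electronic energy in the gas phase. Set against B3LYP-D3(BJ)/def2-SVP, PBE0-D3(BJ)/def2-TZVP//B3LYP-D3(BJ)/def2-SVP raises the barrier, counted from the reactant at its lowest located minimum, by 2.6 kcal/mol, both in electronic energy in the gas phase. Set against B3LYP-D3(BJ)/def2-SVP, ωB97X-D/6-311+G(d,p)//B3LYP-D3(BJ)/def2-SVP raises the barrier, counted from the reactant at its lowest located minimum, by 3.4 kcal/mol, both in electronic energy in the gas phase.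

B: Which solvents were tried?

A: Acetonitrile came first: going from the gas phase to a conductor-like polarizable continuum model of acetonitrile at B3LYP-D3(BJ)/def2-SVP, in electronic energy, moves the barrier, counted from the reactant at its lowest located minimum, by 0.5 kcal/mol, which counts as about the same, and going from the gas phase to the SMD (solvation model based on density) continuum model of acetonitrile at B3LYP-D3(BJ)/def2-SVP, in electronic energy, moves the barrier, counted from the reactant at its lowest located minimum, by 0.8 kcal/mol, which counts as about the same. Toluene came next: going from the gas phase to a conductor-like polarizable continuum model of toluene at B3LYP-D3(BJ)/def2-SVP, in electronic energy, moves the barrier, counted from the reactant at its lowest located minimum, by 0.3 kcal/mol, which counts as about the same, and going from the gas phase to the SMD (solvation model based on density) continuum model of toluene at B3LYP-D3(BJ)/def2-SVP, in electronic energy, moves the barrier, counted from the reactant at its lowest located minimum, by 0.3 kcal/mol, which counts as about the same.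

B: Where does the step lead?

A: The step has a -41.7 kcal/mol reaction energy in electronic energy between the minima at the two ends of the path at ωB97M-V/def2-TZVP//B3LYP-D3(BJ)/def2-SVP in the gas phase. The geometry's own functional gives a -40.2 kcal/mol reaction energy in electronic energy between the minima at the two ends of the path at B3LYP-D3(BJ)/def2-SVP in the gas phase. The products show a -39.2 kcal/mol reaction energy in electronic energy between the separate, relaxed molecules of the two sides at ωB97M-V/def2-TZVP//B3LYP-D3(BJ)/def2-SVP in the gas phase. The blind forecast of -52.0 kcal/mol for the reaction energy in electronic energy between the separate, relaxed molecules of the two sides at ωB97M-V/def2-TZVP//B3LYP-D3(BJ)/def2-SVP in the gas phase lies 12.8 kcal/mol under the calculated value.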